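What is the barrier of the step below, and what value does it take in each kind of energy? In `CC(=O)/[CH:4]=[CH:7]/[CH:6]=[CH2:3].N#Cc1cccc([CH:5]=[O:8])c1>>CC(=O)[C@@H:4]1[CH:7]=[CH:6][CH2:3][C@H:5](c2cccc(C#N)c2)[O:8]1`, an acetyl group sits on C4, which is one end of the four-carbon chain C4, C7, C6, C3. The other end, C3, is a methylene end. C5 is the aldehyde carbon of the other molecule: it is double-bonded to O8 and carries a benzene ring with a cyano group in the meta position. Two bonds form, C3-C5 and C4-O8, and a six-membered ring closes. C6-C7 rises to a double bond. C5-O8 drops to a single bond, as do C3-C6 and C7-C4. The transition state treated here is endo, with the acetyl carbonyl group s-cis to the C7-C4 double bond, and its reacting atoms form a ring of six.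

As drawn, from left to right, this step is a hetero-Diels-Alder reaction of a diene with a heterodienophile.

From the structures the forecaster reasoned that the acetyl group and the cyano group would each draw electron density from their own partner. It judged that both partners would then be electron-poor, with no strong donor-acceptor match. The forecaster assumed that an aldehyde would also be a reluctant partner without a Lewis acid. The forecaster concluded that the substituents would do nothing to ease the barrier. For the reaction energy, the forecaster reasoned that turning two pi bonds into two sigma bonds would release energy. It expected a carbon-oxygen pi bond to cost more than a carbon-carbon one. It expected the aldehyde to lose conjugation with its benzene ring and the acetyl group to lose conjugation with the diene. The forecaster concluded that the step would release less energy than an all-carbon case.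

Energies are given in electronic energy at ωB97M-V/def2-TZVP//B3LYP-D3(BJ)/def2-SVP in the gas phase and a barrier is counted from the separated molecules, unless something else is named. The starting value for this saddle point is a 23.8 kcal/mol barrier at ωB97M-V/def2-TZVP//B3LYP-D3(BJ)/def2-SVP in the gas phase, in electronic energy, above the separated molecules. The blind forecast of 29.0 kcal/mol for the barrier in electronic energy above the separated molecules at ωB97M-V/def2-TZVP//B3LYP-D3(BJ)/def2-SVP in the gas phase proved 5.2 kcal/mol too high.

Zero-point energy is the next kind to consider, and the calculation arrives at a 25.5 kcal/mol barrier at ωB97M-V/def2-TZVP//B3LYP-D3(BJ)/def2-SVP in the gas phase, in electronic energy with zero-point energy, above the separated molecules. At B3LYP-D3(BJ)/def2-SVP in the gas phase, electronic energy with zero-point energy in place of electronic energy raises the barrier, counted from the separated molecules, by 1.7 kcal/mol. Enthalpy comes next, with a 24.6 kcal/mol barrier at ωB97M-V/def2-TZVP//B3LYP-D3(BJ)/def2-SVP in the gas phase, in enthalpy, above the separated molecules. At B3LYP-D3(BJ)/def2-SVP in the gas phase, enthalpy in place of electronic energy moves the barrier, counted from the separated molecules, by 0.8 kcal/mol: the two values count as about the same.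

Free energy then yields a 39.3 kcal/mol barrier at ωB97M-V/def2-TZVP//B3LYP-D3(BJ)/def2-SVP in the gas phase, in free energy (harmonic, 1 atm), above the separated molecules. At B3LYP-D3(BJ)/def2-SVP in the gas phase, free energy (harmonic, 1 atm) in place of electronic energy raises the barrier, counted from the separated molecules, by 15.5 kcal/mol. The treatment of the low modes comes next, with a 40.4 kcal/mol barrier at ωB97M-V/def2-TZVP//B3LYP-D3(BJ)/def2-SVP in the gas phase, in free energy (low modes after Grimme, 1 atm), above the separated molecules.

A standard state is the reference concentration or pressure at which every species is taken to be present when a free energy is quoted; for dissolved species it is a fixed molar concentration. On the molar standard state, the harmonic count comes to a 37.4 kcal/mol barrier at ωB97M-V/def2-TZVP//B3LYP-D3(BJ)/def2-SVP in the gas phase, in free energy (harmonic, 1 M), above the separated molecules. The low-mode count on that same state is a 38.5 kcal/mol barrier at ωB97M-V/def2-TZVP//B3LYP-D3(BJ)/def2-SVP in the gas phase, in free energy (low modes after Grimme, 1 M), above the separated molecules.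

Now for where the step leads. The step has a reaction energy of -16.3 kcal/mol at ωB97M-V/def2-TZVP//B3LYP-D3(BJ)/def2-SVP in the gas phase, in electronic energy, between the minima at the two ends of the path. The path also shows a reaction energy of -11.8 kcal/mol at B3LYP-D3(BJ)/def2-SVP in the gas phase, in electronic energy, between the minima at the two ends of the path. The calculation reaches a reaction energy of -24.0 kcal/mol at ωB97M-V/def2-TZVP//B3LYP-D3(BJ)/def2-SVP in the gas phase, in electronic energy, between the separate, relaxed molecules of the two sides. The blind forecast of -16.0 kcal/mol for the reaction energy in electronic energy between the separate, relaxed molecules of the two sides at ωB97M-V/def2-TZVP//B3LYP-D3(BJ)/def2-SVP in the gas phase proved 8.0 kcal/mol too high.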